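Which bonds have to be made and broken in `C[C:9](C)=[O+:8][O-:5].N#Cc1ccc(C[NH2:7])cc1>>C[C:9](C)([O:8][OH:5])[NH:7]Cc1ccc(C#N)cc1`?

As drawn, from left to right, this step is an addition of an N-H bond across a carbonyl oxide.

C9-N7 forms and O5-H7 forms, while N7-H7 breaks. H7 passes from N7 to O5. C9-O8 drops to a single bond.

What are the two molecules on the left? One, `C[C:9](C)=[O+:8][O-:5]`, is the carbonyl oxide. Its central oxygen, O8, bears the formal positive charge and is double-bonded to C9. Its terminal oxygen, O5, bears the formal negative charge. C9 has three neighbours, two methyl carbons and O8, and bears no hydrogen.

The other, `N#Cc1ccc(C[NH2:7])cc1`, is an amine built on a benzene ring. The ring bears a cyano group and, para to it, a methylene group bonded to N7. N7 bears H7 and one further hydrogen.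

What stands on the right? There is one molecule, `C[C:9](C)([NH:7]Cc1ccc(C#N)cc1)[O:8][OH:5]`, and it shows no formal charge. C9 has four single bonds, to the two methyl carbons, to O8 and to N7. O8 is bonded to O5, and O5 to the former H7, which makes a hydroperoxide group on C9. N7 is an amine nitrogen with three neighbours: C9, the methylene carbon and one hydrogen.

A reaction energy is the difference between the separate, relaxed molecules of the two sides; the geometries come from B3LYP-D3(BJ)/def2-SVP and stay the same at both levels; the comparison is of electronic energies in the gas phase.

This step's reaction energy is -45.2 kcal/mol at M06-2X/def2-TZVP and -44.3 kcal/mol at ωB97M-V/def2-TZVP, a shift of +0.9 kcal/mol.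

Over 41 counted steps of this class, the median shift is +0.9 kcal/mol, with eight of ten between +0.4 kcal/mol and +1.6 kcal/mol; among those counted, this step lies inside that span.

As to a further step of the class, its reaction energy at M06-2X/def2-TZVP plus 0.9 kcal/mol stands for the one at ωB97M-V/def2-TZVP, give or take 0.7 kcal/mol, as far as that span reaches from the median; it is the shift's spread that the margin measures: how near either level comes to the true value is another matter; in this class the margin exceeds half of the median shift (0.7 kcal/mol against 0.9 kcal/mol): eight of ten counted steps shift the same way, by anything from +0.4 kcal/mol to +1.6 kcal/mol, so the rule gives the direction rather than the size.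

Worked on this step, -45.2 kcal/mol plus 0.9 kcal/mol makes -44.3 kcal/mol: the value at ωB97M-V/def2-TZVP, to the tenth; taken over unchanged, the value at M06-2X/def2-TZVP would lie 0.9 kcal/mol from the one at ωB97M-V/def2-TZVP.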